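`O=[C:11]1[C@H:5]2[CH:2]=[C:7](C(F)(F)F)[C@@H:4]([O:10]1)[C:8](c1ncco1)=[CH:1]2`

Let us begin with what sits around the reacting atoms. The carbocycle in the drawing has six ring atoms. A lactone bridge, O10 and C11, spans it from C4 to C5. C4 carries the bridge oxygen O10, and its ring neighbours are the substituted ones: C7 bears the trifluoromethyl group and C8 bears the oxazole ring. C5 carries the carbonyl carbon C11, and its ring neighbours C2 and C1 each bear one hydrogen. C2 and C7 share one double bond, and C1 and C8 share the other.

We write the step out: `O=[C:11]1[C@H:5]2[CH:2]=[C:7](C(F)(F)F)[C@@H:4]([O:10]1)[C:8](c1ncco1)=[CH:1]2>>O=[C:11]=[O:10].FC(F)(F)[c:7]1[cH:2][cH:5][cH:1][c:8](-c2ncco2)[cH:4]1`. The step drawn here, read from left to right, is a retro-Diels-Alder loss of carbon dioxide from the bicyclic adduct of a 2-pyrone and an alkyne. Two bonds break, C5-C11 and C4-O10. The bridge leaves as carbon dioxide, and the carbocycle ends up as a benzene ring carrying both substituents.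

What should we expect from these structures alone? The forecaster reasoned that a new benzene ring and a very stable carbon dioxide molecule would pull the reaction downhill. It reasoned that opening the bicyclic cage and making two molecules from one should add to that pull. The forecaster judged that the departing molecule would be a very good leaving fragment. It reasoned that the ring at the saddle point would already be partly benzene-like. It argued that a carbon-oxygen bond should break somewhat more easily than a carbon-carbon bond. From these points it guessed one figure for the barrier and one for the reaction energy.

For the numbers, what follows is electronic energy at ωB97M-V/def2-TZVP on geometries from B3LYP-D3(BJ)/def2-SVP in the gas phase wherever nothing else is named, with each barrier counted from the reactant at its lowest located minimum. The calculation finds a barrier in electronic energy above the reactant at its lowest located minimum at ωB97M-V/def2-TZVP//B3LYP-D3(BJ)/def2-SVP in the gas phase that comes to 21.3 kcal/mol. The blind forecast of 29.0 kcal/mol for the barrier in electronic energy above the reactant at its lowest located minimum at ωB97M-V/def2-TZVP//B3LYP-D3(BJ)/def2-SVP in the gas phase lies 7.7 kcal/mol over the calculated value.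

Now we keep the geometries and vary the functional and basis set. On the geometries optimised at B3LYP-D3(BJ)/def2-SVP, the saddle point's and those of the minima on both sides, the barrier in electronic energy above the reactant at its lowest located minimum in the gas phase comes to 16.9 kcal/mol at B3LYP-D3(BJ)/def2-SVP, 16.2 kcal/mol at B3LYP/6-31G(d), 21.5 kcal/mol at M06-2X/def2-TZVP, 20.2 kcal/mol at ωB97X-D/6-311+G(d,p) and 21.3 kcal/mol at ωB97M-V/def2-TZVP. Each entry can also be set beside the geometry's own level. Set against B3LYP-D3(BJ)/def2-SVP, B3LYP/6-31G(d)//B3LYP-D3(BJ)/def2-SVP moves the barrier, counted from the reactant at its lowest located minimum, by 0.7 kcal/mol, which counts as about the same, both in electronic energy in the gas phase. Next on the board, set against B3LYP-D3(BJ)/def2-SVP, M06-2X/def2-TZVP//B3LYP-D3(BJ)/def2-SVP raises the barrier, counted from the reactant at its lowest located minimum, by 4.6 kcal/mol, both in electronic energy in the gas phase. The third comparison is this one: set against B3LYP-D3(BJ)/def2-SVP, ωB97X-D/6-311+G(d,p)//B3LYP-D3(BJ)/def2-SVP raises the barrier, counted from the reactant at its lowest located minimum, by 3.3 kcal/mol, both in electronic energy in the gas phase.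

Last come the continuum media. Going from the gas phase to a conductor-like polarizable continuum model of acetonitrile at B3LYP-D3(BJ)/def2-SVP, in electronic energy, moves the barrier, counted from the reactant at its lowest located minimum, by 0.1 kcal/mol, which counts as about the same. With the second model of that solvent, going from the gas phase to the SMD (solvation model based on density) continuum model of acetonitrile at B3LYP-D3(BJ)/def2-SVP, in electronic energy, moves the barrier, counted from the reactant at its lowest located minimum, by 0.0 kcal/mol, which counts as about the same. For the remaining solvent, going from the gas phase to a conductor-like polarizable continuum model of toluene at B3LYP-D3(BJ)/def2-SVP, in electronic energy, moves the barrier, counted from the reactant at its lowest located minimum, by 0.1 kcal/mol, which counts as about the same. Its second model completes the board: going from the gas phase to the SMD (solvation model based on density) continuum model of toluene at B3LYP-D3(BJ)/def2-SVP, in electronic energy, moves the barrier, counted from the reactant at its lowest located minimum, by 0.0 kcal/mol, which counts as about the same.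

Where does the step lead? The path ends with a reaction energy in electronic energy between the minima at the two ends of the path at B3LYP-D3(BJ)/def2-SVP in the gas phase that comes to -53.3 kcal/mol. We also write down a reaction energy in electronic energy between the minima at the two ends of the path at ωB97M-V/def2-TZVP//B3LYP-D3(BJ)/def2-SVP in the gas phase that comes to -48.3 kcal/mol. The final entry is a reaction energy in electronic energy between the separate, relaxed molecules of the two sides at ωB97M-V/def2-TZVP//B3LYP-D3(BJ)/def2-SVP in the gas phase that comes to -44.0 kcal/mol. The blind forecast of -52.0 kcal/mol for the reaction energy in electronic energy between the separate, relaxed molecules of the two sides at ωB97M-V/def2-TZVP//B3LYP-D3(BJ)/def2-SVP in the gas phase lies 8.0 kcal/mol under the calculated value.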